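Let us put the step on the board: `CC(=O)C[C@:6]1([F:4])[N:3]=[N:9]1>>CC(=O)C[C:6][F:4].[N:3]#[N:9]`. Two bonds have to break, C6-N3 and C6-N9, and the drawing marks no bond that forms between atoms that were apart. N3 and N9 stay joined: N3-N9 is drawn double on the left and triple on the right. The reactant, `CC(=O)C[C:6]1([F:4])[N:3]=[N:9]1`, holds a three-membered ring. That ring is made of C6, N3 and N9. C6 also carries F4 and the chain with the ketone group, and both stay on C6 in `CC(=O)C[C]F`, while `N#N` stands as a molecule of its own.

The step drawn here, read from left to right, is a loss of dinitrogen from a diazirine to a carbene.

How high is the barrier of this step? As soon as we ask, further questions join it on the board. From which point do we count? With which level of theory? In which medium? One saddle point can carry several numbers, all of them correct, and we want to see what each one stands for.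

Let us fix a convention before we write anything down: unless the sentence names something else, read every energy as electronic energy at ωB97M-V/def2-TZVP on geometries from B3LYP-D3(BJ)/def2-SVP in the gas phase and every barrier as measured from the reactant at its lowest located minimum. The climb to the saddle point comes out as a barrier that comes to 37.4 kcal/mol above the reactant at its lowest located minimum, in electronic energy at ωB97M-V/def2-TZVP//B3LYP-D3(BJ)/def2-SVP in the gas phase.

Now the starting point. One molecule stands on the left of the arrow. The path itself begins in a minimum at its reactant end, and this is a starting point of its own. Here we write down a barrier that comes to 37.4 kcal/mol above the minimum at the reactant end of the path, in electronic energy at ωB97M-V/def2-TZVP//B3LYP-D3(BJ)/def2-SVP in the gas phase.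

Next we hold the structures still and let the level of theory vary. Keeping the structures of the saddle point and of the minima on both sides as B3LYP-D3(BJ)/def2-SVP gave them, the barrier in electronic energy above the reactant at its lowest located minimum in the gas phase is 37.1 kcal/mol at B3LYP-D3(BJ)/def2-SVP, 43.3 kcal/mol at PBE0-D3(BJ)/def2-SVP, 39.6 kcal/mol at ωB97X-D/6-311+G(d,p), 38.5 kcal/mol at ωB97X-D/def2-TZVP and 37.4 kcal/mol at ωB97M-V/def2-TZVP. Now we set each level against the one that produced the geometries, taking them one at a time. Going from B3LYP-D3(BJ)/def2-SVP to PBE0-D3(BJ)/def2-SVP//B3LYP-D3(BJ)/def2-SVP, in electronic energy in the gas phase, raises the barrier, counted from the reactant at its lowest located minimum, by 6.2 kcal/mol. Against the same reference, going from B3LYP-D3(BJ)/def2-SVP to ωB97X-D/6-311+G(d,p)//B3LYP-D3(BJ)/def2-SVP, in electronic energy in the gas phase, raises the barrier, counted from the reactant at its lowest located minimum, by 2.5 kcal/mol. In the same way, going from B3LYP-D3(BJ)/def2-SVP to ωB97X-D/def2-TZVP//B3LYP-D3(BJ)/def2-SVP, in electronic energy in the gas phase, raises the barrier, counted from the reactant at its lowest located minimum, by 1.4 kcal/mol.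

Last comes the medium, with two continuum treatments for each of two solvents. At B3LYP-D3(BJ)/def2-SVP, in electronic energy, a conductor-like polarizable continuum model of acetonitrile in place of the gas phase moves the barrier, counted from the reactant at its lowest located minimum, by 0.7 kcal/mol: the two values count as about the same. With the second model of that solvent, at B3LYP-D3(BJ)/def2-SVP, in electronic energy, the SMD (solvation model based on density) continuum model of acetonitrile in place of the gas phase raises the barrier, counted from the reactant at its lowest located minimum, by 1.5 kcal/mol. Then we turn to the other solvent. At B3LYP-D3(BJ)/def2-SVP, in electronic energy, a conductor-like polarizable continuum model of toluene in place of the gas phase moves the barrier, counted from the reactant at its lowest located minimum, by 0.4 kcal/mol: the two values count as about the same. With its second model, at B3LYP-D3(BJ)/def2-SVP, in electronic energy, the SMD (solvation model based on density) continuum model of toluene in place of the gas phase moves the barrier, counted from the reactant at its lowest located minimum, by 0.8 kcal/mol: the two values count as about the same.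

That leaves the question of where the step leads, the carbene and dinitrogen on the right of the board. The path shows an 11.4 kcal/mol reaction energy between the minima at the two ends of the path, in electronic energy at B3LYP-D3(BJ)/def2-SVP in the gas phase. The step has a 5.6 kcal/mol reaction energy between the minima at the two ends of the path, in electronic energy at ωB97M-V/def2-TZVP//B3LYP-D3(BJ)/def2-SVP in the gas phase.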